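Look at what sits on or next to the reacting atoms in this step, `FC(F)(F)[C:10]([CH:9]=[C:6]=[O:3])=[O:4].C1C[C:1](=[O:5])C1>>FC(F)(F)[C:10]1=[CH:9][C:6](=[O:3])[O:5][C:1]2(CCC2)[O:4]1`: a trifluoromethyl group stands on C10, the carbon of the ketone whose oxygen is O4, and the carbonyl carbon C1 lies in a four-membered ring.

As drawn, from left to right, this step is a [4+2] cycloaddition of an alpha-oxoketene with a carbonyl compound to a 1,3-dioxin-4-one.

What are the molecules on the left? You have two of them. One, `[O:3]=[C:6]=[CH:9][C:10](=[O:4])C(F)(F)F`, carries its ketone carbonyl, O4-C10, on C9, and C9 belongs to the ketene unit with its central carbon C6. The other, `[O:5]=[C:1]1CCC1`, is cyclobutanone, with the carbonyl bond C1-O5. And on the right? You find one molecule, `[O:3]=[C:6]1[CH:9]=[C:10](C(F)(F)F)[O:4][C:1]2(CCC2)[O:5]1`, with a six-membered ring that shares a single carbon with a four-membered ring. The six ring atoms run C10, C9, C6, O5, C1, O4, and the shared carbon is C1.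

Which bonds are gone? Read the two sides atom by atom, and you will find that every bonded pair on the left stays bonded on the right. Which bonds are new? Two form: O4-C1 joins the ketone oxygen to the carbonyl carbon of the partner, and C6-O5 joins the ketene carbon to the carbonyl oxygen. What becomes of the double bonds? O4-C10 drops to a single bond, C1-O5 drops to a single bond, and C9-C6 drops to a single bond, while C10-C9 rises to a double bond.

Energies, geometries and harmonic frequencies alike come from B3LYP-D3(BJ)/def2-SVP, gas phase; the two reaction energies told here are taken between the separate, relaxed molecules of the two sides, as the product side's energy less the reactant side's; the class is one in which two molecules become one. For this step the calculation gives a reaction energy of -29.9 kcal/mol in electronic energy and of -24.8 kcal/mol with zero-point energy: its correction is +5.1 kcal/mol. Every vibration keeps some energy even at absolute zero, its zero-point energy; where two molecules join, part of their translation and rotation turns into new vibrations, which add to the product side's zero-point energy. Taking every class together, over 22,029 computed steps in which two molecules become one, none larger than 28 non-hydrogen atoms, the median of the corrections is +4.5 kcal/mol and four in five fall between +3.4 kcal/mol and +5.6 kcal/mol; for a step whose class is not counted, that gives: electronic reaction energy plus 4.5 kcal/mol, margin 1.1 kcal/mol. That margin comes from the classes counted, most of them cycloadditions, and holds less often outside them. Among 473 counted steps of this class the median correction is +5.1 kcal/mol; +4.4 kcal/mol to +6.4 kcal/mol holds four in five; the step told here stands inside that range. The class's rule gives a further step's reaction energy with zero-point energy as its electronic reaction energy plus 5.1 kcal/mol, give or take 1.3 kcal/mol, as far as that range reaches from the median; it is the correction's spread that the margin measures: how accurate the reaction energy is at this level is another matter. Worked on this step, the rule by the count of molecules gives -25.4 kcal/mol; computed: -24.8 kcal/mol; 0.6 kcal/mol apart, inside the count's margin of 1.1 kcal/mol. The class's rule on this step: -29.9 kcal/mol plus 5.1 kcal/mol gives -24.8 kcal/mol, which is the computed value to the tenth; of the two the class's rule lands nearer.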